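`CC(C)(C)Oc1ccc(-[c:1]2[n:5][s:2][c:7](=O)[o:3]2)cc1`

C1 carries a benzene ring, and para to that link the benzene ring bears a tert-butoxy group, an oxygen joined to a carbon with three methyl groups. C7 carries a carbonyl oxygen that lies outside the ring it belongs to. The reaction as drawn is `CC(C)(C)Oc1ccc(-[c:1]2[n:5][s:2][c:7](=O)[o:3]2)cc1>>CC(C)(C)Oc1ccc([C:1]#[N+:5][S-:2])cc1.O=[C:7]=[O:3]`. The step drawn here, read from left to right, is a loss of carbon dioxide from a 1,3,4-oxathiazol-2-one to a nitrile sulfide.

On the left stands one molecule, and its heterocycle has five ring atoms. Going round it, C1 is joined to N5, N5 to S2, S2 to C7, C7 to O3, and O3 back to C1. No atom on this side carries a formal charge.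

On the right stand two molecules. One is carbon dioxide, built from C7, O3 and the carbonyl oxygen, with C7 in the middle and a double bond to each oxygen. The other is the nitrile sulfide, an open chain that runs from the aryl group through C1 and N5 to S2. In that chain C1-N5 is drawn as a triple bond, N5 carries a formal plus charge, and S2 carries a formal minus charge and is bonded to N5 alone.

Two bonds break, C1-O3 and S2-C7, and these two cuts open the ring at two places. No pair of atoms that stands apart on the left is joined on the right: what is new on the product side is the drawn multiple bonding in C1-N5 and C7-O3.

The two levels differ in how the energy is computed, not in the structures: the geometries are those of B3LYP-D3(BJ)/def2-SVP; the comparison is of electronic energies in the gas phase; each reaction energy is taken between the separate, relaxed molecules of the two sides. At M06-2X/def2-TZVP this step's reaction energy is 17.1 kcal/mol; at ωB97M-V/def2-TZVP it is 21.6 kcal/mol, a shift of +4.5 kcal/mol. In this class, with 261 steps counted, the median shift is +4.7 kcal/mol, with eight of ten between +4.4 kcal/mol and +5.0 kcal/mol; this step, one of those counted, lies inside that span. With a further step of this class in hand, the class's rule gives that step's reaction energy at ωB97M-V/def2-TZVP as the one at M06-2X/def2-TZVP plus 4.7 kcal/mol; 0.3 kcal/mol is the margin (how far that span reaches from its median); the margin tells how well the one level can stand in for the other in this class, not how accurate either is. For this step the rule yields 17.1 kcal/mol plus 4.7 kcal/mol, that is 21.8 kcal/mol, against 21.6 kcal/mol at ωB97M-V/def2-TZVP, 0.2 kcal/mol away, inside the margin.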